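Student: How can I judge the barrier of a rearrangement like this one when I have only the drawings?

What can be said about this barrier before anything is computed for this molecule? Begin with the structures. The reactant is `C/[CH:9]=[C:5](\O)C[NH:1][C:8]#N`, an open chain. N1 carries the cyano carbon C8 and is linked through one methylene group to C5. C5 bears a hydroxyl group and is double-bonded to C9, which carries a methyl group. The product is `C[CH:9]([C:8]#N)[C:5]1(O)C[NH:1]1`. Here the cyano group sits on C9, and N1, C5 and the methylene carbon make a three-membered ring.

Now compare the two drawings bond by bond. C9-C8 forms. N1-C5 forms, and that is the bond which makes the small ring of the product. N1-C8 breaks. C5-C9 drops to a single bond. The cyano group therefore moves from nitrogen to carbon while the nitrogen attaches itself to the neighbouring carbon of the former double bond. At the transition state the reacting atoms N1, C8, C9 and C5 form a ring of four atoms.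

How high is the climb through such a ring? One convention comes before the energies: unless something else is named, an energy here is an electronic energy at ωB97M-V/def2-TZVP on geometries from B3LYP-D3(BJ)/def2-SVP in the gas phase, and a barrier is counted from the minimum at the reactant end of the path. For this molecule the calculation finds a barrier of 68.8 kcal/mol in electronic energy above the minimum at the reactant end of the path at ωB97M-V/def2-TZVP//B3LYP-D3(BJ)/def2-SVP in the gas phase. Between the two ends of the path lies a reaction energy of 5.8 kcal/mol in electronic energy between the minima at the two ends of the path at ωB97M-V/def2-TZVP//B3LYP-D3(BJ)/def2-SVP in the gas phase.

Now pretend that we lack those two numbers and turn to relatives of this reaction. What makes them one class, and over which reactions do we count?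

The class is defined by the bonds that form, break and change their bond order (C9-C8 and N1-C5 form, N1-C8 breaks, and C5-C9 changes its bond order), by one reactant molecule and by the RGD1 data set, computed anew at B3LYP-D3(BJ)/def2-SVP; nothing else is shared by rule. The numbers of the class are counted over the 32 reactions of this class from the RGD1 data set that we have computed anew, each with a path of our own that joins its two ends.

The anchor is a median barrier of the class of 79.4 kcal/mol in electronic energy above the minimum at the reactant end of the path. Beside it stands a median reaction energy of the class of 41.6 kcal/mol in electronic energy. A median is a place to start from; it is not this reaction's barrier. What does the card say for our molecule when our molecule is left out of the count? Here the class card's estimate of 79.5 kcal/mol for the barrier in electronic energy above the minimum at the reactant end of the path at ωB97M-V/def2-TZVP//B3LYP-D3(BJ)/def2-SVP in the gas phase, made without this reaction, came out 10.7 kcal/mol too high. How reliable is this way of estimating across the class? The test yields a mean absolute error of 11.9 kcal/mol for the card's own estimate of the barrier in electronic energy (the median of the other members), each member left out in turn. In the same test, for 16% of the members the left-out estimate lies within two kcal/mol of the calculated barrier.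

The same procedure can be tried on the geometry of the saddle point. For the bond that makes the small ring, the card holds a median N1-C5 length of 1.89 Å at the transition states of the class. How long are the three bonds in our own case? The optimised saddle point has lengths of 1.58 Å for C9-C8 and 1.84 Å for N1-C5 and 1.61 Å for N1-C8 at the transition state. For the new carbon-carbon bond, the class card's estimate of 1.62 Å for C9-C8 at the transition state, made without this reaction, came out 0.04 Å too long. For the ring bond, the class card's estimate of 1.90 Å for N1-C5 at the transition state, made without this reaction, came out 0.06 Å too long. For the bond that is given up, the class card's estimate of 1.66 Å for N1-C8 at the transition state, made without this reaction, came out 0.05 Å too long.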